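Look at this reaction with me: `CC(C)(C)S[C:1]([O:8][CH2:6][CH:7]=[CH2:5])=[S:2]>>CC(C)(C)S[C:1](=[O:8])[S:2][CH2:5][CH:7]=[CH2:6]`. Which bonds have to be made and broken? S2-C5 has to form, and O8-C6 has to break. As drawn, from left to right, this step is a [3,3] rearrangement of an O-allylic thiono compound to the S-allylic thiolo compound, drawn as one step. What is the reactant? It is a dithiocarbonate whose thiocarbonyl carbon, C1, carries three heteroatoms: the sulfur of a tert-butylthio group, O8 by a single bond and S2 by a double bond. O8 bears the allyl group through its methylene carbon C6; C7 is the middle carbon of that group, and C5 is its terminal methylene, joined to C7 by a double bond. And the product? It is a dithiocarbonate as well, now with a carbonyl group at C1 and the allyl group on S2. In that allyl group, C5 is the methylene carbon bonded to sulfur, and C6 is the terminal methylene. What happens to the other bonds? C1-O8 rises to a double bond and S2-C1 drops to a single bond. In the allyl group, C6-C7 rises to a double bond and C7-C5 drops to a single bond. What shape do the reacting atoms take at the saddle point? They form a ring of six atoms there, a chair. Nothing was optimised in a solvent model: the gas-phase geometries are kept, and the energy in such a model is computed on them as they are; as its zero a barrier has the reactant at its lowest located minimum; the barriers told here are electronic energies, all at B3LYP-D3(BJ)/def2-SVP. For this step the calculation gives a barrier of 25.5 kcal/mol in the gas phase and of 23.8 kcal/mol in a conductor-like polarizable continuum model of acetonitrile; the shift with the change of medium is -1.7 kcal/mol. Among the steps counted for the class, 367 in all, eight of ten shifts lie from -2.5 kcal/mol to -0.5 kcal/mol, around a median of -1.6 kcal/mol; this step belongs to those counted and lies within that span. Should a further step of the class come up, to get the barrier in the conductor-like model of acetonitrile, take 1.6 kcal/mol off the one in the gas phase, plus or minus 1.1 kcal/mol (so far does the span reach from its median); no error of a continuum model is in that margin, only the spread of the shift; with 1.1 kcal/mol of margin on 1.6 kcal/mol, eight cases of ten share the sign of the shift, while its size runs from -2.5 kcal/mol to -0.5 kcal/mol. For the step at hand, 25.5 kcal/mol less 1.6 kcal/mol gives 23.9 kcal/mol, and the calculation in the conductor-like model of acetonitrile has 23.8 kcal/mol; the gap, 0.1 kcal/mol, lies inside the margin; with nothing taken off the gap would be 1.7 kcal/mol.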